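A: Take the drawn structures: `c1(ccccc1)/[CH:7]=[CH:6]/S(=O)(ON1C(=O)C[C@H](C1=O)Cc1ccccc1)=O.[cH:3]1[cH:5][cH:1]o[cH:2]1>>c1(ccccc1)C[C@@H]1CC(=O)N(OS(=O)([C@H:6]2[C@@H:7]([C@@H:1]3O[C@H:2]2[CH:3]=[CH:5]3)c2ccccc2)=O)C1=O`. On the left, C6 and C7 form the alkene of the substrate, with the sulfonyl group on C6 and a phenyl ring on C7. The sulfur is bound through an oxygen to the ring nitrogen of a cyclic imide that bears a benzyl group. The furan has its oxygen between C1 and C2, and C3 and C5 are its other two ring carbons.

B: And on the right?

A: C7-C1 and C6-C2 are new bonds, and C6-C7 becomes single. C1 and C2 are joined through the ring oxygen, and a double bond stands between C5 and C3. This is a Diels-Alder reaction.

B: What would someone reason from the structures?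

A: The forecaster had the drawings, the changing bonds, the method and what was asked, but no number. The forecaster reasoned that the furan would act as the electron-rich partner through C1 and C2. It reasoned that the sulfonyl group and its strongly withdrawing substituent should lower the acceptor orbital of the alkene and polarise it. The forecaster concluded that C7 should be the electrophilic end.

B: And the two forming bonds?

A: Electron flow from the furan should run mainly into C7, and that should make C7-C1 the shorter of the two at the saddle point. The forecaster judged that the phenyl group on C7 would temper this by giving up its conjugation with the alkene. The forecaster expected a moderate gap between the two lengths. C6-C2 should be the longer bond because C6 should be less electrophilic than C7.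

B: How high should the barrier be?

A: The forecaster thought the furan would pay a price for giving up its ring conjugation. It reasoned that the alkene would also give up its styrene-type conjugation and would have only one activating group. The forecaster judged the sulfonate a powerful activator that should help. It concluded that the barrier should lie above those of very strongly activated alkenes with furan and well below that of an unactivated alkene.

B: What does the calculation give?

A: The energies and geometries were produced by a neural network potential named OrbMol v2. The potential stands in for ωB97M-V/def2-TZVPD. Energies and geometries both include a correction from a small network trained on similar steps at the potential's target DFT level. The measure is gas-phase electronic energy, from the complex of the two partners.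

B: What is the energy balance of the step?

A: The calculation arrives at a reaction energy that comes to -9.9 kcal/mol between the minima at either end.

B: And the climb?

A: For the step as drawn, there is an activation barrier of 21.9 kcal/mol. The blind forecast of 25.0 kcal/mol for the barrier lay 3.1 kcal/mol too high. The barrier counts from one conformer and arrangement of the partners, and a lower one is not ruled out.

B: How far have the bonds changed at the transition state?

A: Wiberg bond orders and charges come from GFN2-xTB. For the new bonds, the saddle point has a bond order of 0.37 for C7-C1 in the transition structure and a bond order of 0.37 for C6-C2. In the alkene the same picture has a bond order of 1.41 for C6-C7. Around the furan ring stand a bond order of 1.31 for C1-C5, a bond order of 1.55 for C5-C3 and a bond order of 1.30 for C3-C2.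

B: And the lengths?

A: The product has C7-C1 at 1.57 Å at the product end and C6-C2 measuring 1.56 Å in the path's last minimum. The saddle point shows C7-C1 measuring 2.11 Å. The guess of 2.05 Å for C7-C1 lay 0.06 Å too short. Its partner comes in as C6-C2 measuring 2.12 Å at the transition state. The guess of 2.40 Å for C6-C2 came out 0.28 Å too long. The sulfonyl group on the alkene lies under the diene (endo), and the other approach is not told here.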